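`C/[N:9]=[N+:8](\C)[N-:1]c1c(F)c(F)c(F)c(F)c1F.Br[C:6]#[CH:2]`

I start with the ring of the reacting atoms at the saddle point: five atoms, N1, N8, N9, C2 and C6. The step as drawn is `C/[N:9]=[N+:8](\C)[N-:1]c1c(F)c(F)c(F)c(F)c1F.Br[C:6]#[CH:2]>>C[N:9]1[N:8](C)[N:1](c2c(F)c(F)c(F)c(F)c2F)[C:6](Br)=[CH:2]1`.

I read the left side. N9 carries a methyl group and is double-bonded to N8. N8 carries the second methyl group and the formal plus charge. N1 carries the formal minus charge and a phenyl ring with five fluorines. That makes a chain of three nitrogens: N9, N8, N1. The partner has bromine on C6, hydrogen on C2 and a triple bond between these two carbons.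

Now the right side. N9-C2 forms. N1-C6 forms. Both ends of the nitrogen chain are now bound to carbon, and the formal charges are gone. N9-N8 drops to a single bond. C2-C6 is drawn double in the product, and the bromine stays on C6.

The step drawn here, read from left to right, is a 1,3-dipolar cycloaddition of an azimine to an alkyne.

Next I pin down where the numbers stand. The saddle point and the minima on both sides were optimised at B3LYP-D3(BJ)/def2-SVP in gas phase. Every other level is a single point on those geometries. Energies are given in electronic energy at B3LYP-D3(BJ)/def2-SVP in the gas phase, unless something else is named, and a barrier is counted from the separated molecules.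

I keep the geometries and change the level. What does each change do to the barrier? How high is the barrier at each level? And what does the whole step come to at each?

I go through the levels by name, one functional at a time, one basis set at a time. I begin with the same functional on a second basis set. Set against B3LYP-D3(BJ)/def2-SVP, B3LYP-D3(BJ)/def2-TZVP//B3LYP-D3(BJ)/def2-SVP raises the barrier, counted from the separated molecules, by 5.2 kcal/mol, both in electronic energy in the gas phase. Now I take a second functional on the first basis set. Set against B3LYP-D3(BJ)/def2-SVP, ωB97X-D/def2-SVP//B3LYP-D3(BJ)/def2-SVP raises the barrier, counted from the separated molecules, by 4.3 kcal/mol, both in electronic energy in the gas phase. I keep that functional and move to the second basis set. Set against B3LYP-D3(BJ)/def2-SVP, ωB97X-D/def2-TZVP//B3LYP-D3(BJ)/def2-SVP raises the barrier, counted from the separated molecules, by 9.4 kcal/mol, both in electronic energy in the gas phase. One level remains, a third functional with a basis set of its own. Set against B3LYP-D3(BJ)/def2-SVP, M06-2X/6-31G(d)//B3LYP-D3(BJ)/def2-SVP raises the barrier, counted from the separated molecules, by 2.4 kcal/mol, both in electronic energy in the gas phase.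

Now the barriers themselves, in the same order. The calculation starts me off with a barrier of 11.8 kcal/mol in electronic energy above the separated molecules at B3LYP-D3(BJ)/def2-SVP in the gas phase. Next I write down a barrier of 17.0 kcal/mol in electronic energy above the separated molecules at B3LYP-D3(BJ)/def2-TZVP//B3LYP-D3(BJ)/def2-SVP in the gas phase. The third entry is a barrier of 16.1 kcal/mol in electronic energy above the separated molecules at ωB97X-D/def2-SVP//B3LYP-D3(BJ)/def2-SVP in the gas phase. The fourth is a barrier of 21.2 kcal/mol in electronic energy above the separated molecules at ωB97X-D/def2-TZVP//B3LYP-D3(BJ)/def2-SVP in the gas phase. I close the list with a barrier of 14.2 kcal/mol in electronic energy above the separated molecules at M06-2X/6-31G(d)//B3LYP-D3(BJ)/def2-SVP in the gas phase.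

That leaves the whole step, from the two reactants to the product. I begin again at the geometry's own level, with a reaction energy in electronic energy between the separate, relaxed molecules of the two sides at B3LYP-D3(BJ)/def2-SVP in the gas phase that comes to -58.7 kcal/mol. Then I note a reaction energy in electronic energy between the separate, relaxed molecules of the two sides at B3LYP-D3(BJ)/def2-TZVP//B3LYP-D3(BJ)/def2-SVP in the gas phase that comes to -49.6 kcal/mol. The next entry is a reaction energy in electronic energy between the separate, relaxed molecules of the two sides at ωB97X-D/def2-SVP//B3LYP-D3(BJ)/def2-SVP in the gas phase that comes to -63.9 kcal/mol. After it comes a reaction energy in electronic energy between the separate, relaxed molecules of the two sides at ωB97X-D/def2-TZVP//B3LYP-D3(BJ)/def2-SVP in the gas phase that comes to -55.0 kcal/mol. The list ends with a reaction energy in electronic energy between the separate, relaxed molecules of the two sides at M06-2X/6-31G(d)//B3LYP-D3(BJ)/def2-SVP in the gas phase that comes to -62.4 kcal/mol.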